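The forecaster had only the drawn structures, the bonds that change, and the method to be used; no energy and no distance from the calculation was in view. What the drawing shows is this. The starting material `O=[C:2]1C[CH:9]=[C:3](O)C=[N:8]1` is a six-membered ring in which the carbonyl carbon C2 is bonded to the ring nitrogen N8, and in which C9 and C3 share a double bond, with a hydroxy group on C3. The product `O=[C:2]1C[CH:9]1[C:3]1(O)C=[N:8]1` has two three-membered rings joined by the C3-C9 link. One holds C2, the methylene carbon and C9. The other holds C3, the neighbouring carbon and N8.

To get from one drawing to the other, C2-N8 breaks. C2-C9 forms, and C3-N8 forms as well. C3-C9 drops to a single bond. The four labelled atoms make up a ring of four atoms at the saddle point.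

The forecaster reasoned that the starting ring is comfortable, with its carbonyl group conjugated to the nitrogen and its enol conjugated to the imine. It reasoned that the product gives all of this up in exchange for two small rings that should be costly to build. The forecaster judged that neither the hydroxy group nor the carbonyl group would help the partial bonds at the saddle point. The step was therefore expected to be strongly endothermic, and the saddle point was expected to lie late, with the small rings already largely in place. From this the forecaster inferred that C2-C9 should already be close to a bond and that C2-N8 should be clearly stretched from its starting length. The barrier was expected to be very large.

Now to the optimised geometry, beginning with the new carbon-carbon bond of the ring that carries the carbonyl group. The saddle point has C2-C9 at 1.58 Å at the transition state, against C2-C9 at 1.48 Å at the product end of the path. The blind forecast of 1.85 Å for C2-C9 at the transition state is 0.27 Å longer than the calculated value.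

Next comes the bond between the carbonyl carbon and the nitrogen. The calculation starts from C2-N8 at 1.42 Å at the reactant end of the path and arrives at C2-N8 at 2.45 Å at the transition state. For this distance, the forecast of 2.05 Å for C2-N8 is 0.40 Å shorter than the calculated value.

How far along is each bond? A word on terms is needed here: by bond order is meant the Wiberg bond order in the IAO basis, by charge the IAO charge, at B3LYP-D3(BJ)/def2-SVP. By that count, C2-C9 has made 79% of its change in bond order at the transition state, and C2-N8 has made 84% of its change in bond order. The bond that closes the nitrogen ring is a separate matter: C3-N8 has made 35% of its change in bond order. That ring is less far along than in the forecast, which had the small rings already largely in place. Over the whole set, on average the three forming and breaking bonds stand at 66% of their change in bond order. As to where the saddle point sits, the blind forecast that the transition state would be late holds: the transition state is late.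

That leaves the height of the climb. For the energies, the level is M06-2X/def2-TZVP//B3LYP-D3(BJ)/def2-SVP in the gas phase and the energies are given in electronic energy, unless something else is named; a barrier is counted from the minimum at the reactant end of the path. The product end of the path comes with a reaction energy of 61.2 kcal/mol in electronic energy between the minima at the two ends of the path at M06-2X/def2-TZVP//B3LYP-D3(BJ)/def2-SVP in the gas phase. The saddle point itself stands for a barrier in electronic energy above the minimum at the reactant end of the path at M06-2X/def2-TZVP//B3LYP-D3(BJ)/def2-SVP in the gas phase that comes to 94.0 kcal/mol. The blind forecast of 75.0 kcal/mol for the barrier in electronic energy above the minimum at the reactant end of the path at M06-2X/def2-TZVP//B3LYP-D3(BJ)/def2-SVP in the gas phase lies 19.0 kcal/mol under the calculated value.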